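Which groups sit on the atoms that react? The drawing has to answer that before anything else: `[CH:1]#[N+:4][NH-:3].CC(C)[C:6]1=[CH:2]CCC1>>CC(C)[C@@:6]12CCC[C@@H:2]1[CH:1]=[N:4][NH:3]2`. The chain C1, N4, N3 carries one hydrogen at each end, with the positive charge on N4 and the negative charge on N3. The other molecule holds a ring of five carbons. The isopropyl group stands on C6, and one hydrogen stands on C2. C1-C2 and N3-C6 form, C1-N4 drops from a triple to a double bond, and C2-C6 drops to a single bond. The step drawn here, read from left to right, is a 1,3-dipolar cycloaddition of a nitrile imine to an alkene.

What could one expect from these structures alone? The forecaster reasoned that this dipole should be very reactive toward the alkene. It expected the isopropyl group and the electron-rich alkene to raise the barrier a little. It thought the step into the fused bicyclic system should keep the barrier down. The forecaster argued that trading a carbon-carbon pi bond and the weak pi system of the dipole for two new sigma bonds should release much energy. It expected the new quaternary centre beside the isopropyl group to temper that release somewhat.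

Before any number can mean anything, its convention must be known: unless something else is named, barriers are counted from the separated molecules and given in electronic energy, in the gas phase, at ωB97M-V/def2-TZVP//B3LYP-D3(BJ)/def2-SVP. How high, then, is the saddle point? The calculation gives a 7.8 kcal/mol barrier in electronic energy above the separated molecules at ωB97M-V/def2-TZVP//B3LYP-D3(BJ)/def2-SVP in the gas phase. The blind forecast of 12.0 kcal/mol for the barrier in electronic energy above the separated molecules at ωB97M-V/def2-TZVP//B3LYP-D3(BJ)/def2-SVP in the gas phase proved 4.2 kcal/mol too high.

Is that bare electronic figure the one to trust? Each kind of energy has to be asked in turn. With the vibrational zero point included, the saddle point has a 9.1 kcal/mol barrier in electronic energy with zero-point energy above the separated molecules at ωB97M-V/def2-TZVP//B3LYP-D3(BJ)/def2-SVP in the gas phase. Enthalpy brings an 8.5 kcal/mol barrier in enthalpy above the separated molecules at ωB97M-V/def2-TZVP//B3LYP-D3(BJ)/def2-SVP in the gas phase. The next question is free energy, and the computed answer is a 21.1 kcal/mol barrier in free energy (harmonic, 1 atm) above the separated molecules at ωB97M-V/def2-TZVP//B3LYP-D3(BJ)/def2-SVP in the gas phase. What of the low modes? Their treatment yields a 21.3 kcal/mol barrier in free energy (low modes after Grimme, 1 atm) above the separated molecules at ωB97M-V/def2-TZVP//B3LYP-D3(BJ)/def2-SVP in the gas phase. For dissolved species, the standard state of a free energy is a fixed concentration of each species, in place of a fixed pressure. That choice brings a 19.2 kcal/mol barrier in free energy (harmonic, 1 M) above the separated molecules at ωB97M-V/def2-TZVP//B3LYP-D3(BJ)/def2-SVP in the gas phase. Its counterpart with the treated low modes is a 19.4 kcal/mol barrier in free energy (low modes after Grimme, 1 M) above the separated molecules at ωB97M-V/def2-TZVP//B3LYP-D3(BJ)/def2-SVP in the gas phase.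

A sceptic must also ask where the count begins. The two partners form a complex at the reactant end of the path, and that minimum is a starting point of its own. From it the calculation has a 12.1 kcal/mol barrier in electronic energy above the complex of the two partners at ωB97M-V/def2-TZVP//B3LYP-D3(BJ)/def2-SVP in the gas phase. The same zero in free energy carries a 17.1 kcal/mol barrier in free energy (harmonic, 1 atm) above the complex of the two partners at ωB97M-V/def2-TZVP//B3LYP-D3(BJ)/def2-SVP in the gas phase. How far apart do the two zeros lie? Counted from the complex of the two partners the barrier in electronic energy at B3LYP-D3(BJ)/def2-SVP in the gas phase is 5.8 kcal/mol higher than counted from the separated molecules. One caution: in a basis of this size each partner borrows the other's basis functions once the two are close, which lowers the complex and the transition state by a few kcal/mol against the separated molecules (basis-set superposition).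

Where does the step lead? The path has a reaction energy that comes to -64.4 kcal/mol in electronic energy between the minima at the two ends of the path at ωB97M-V/def2-TZVP//B3LYP-D3(BJ)/def2-SVP in the gas phase. The geometry method has a reaction energy that comes to -57.9 kcal/mol in electronic energy between the minima at the two ends of the path at B3LYP-D3(BJ)/def2-SVP in the gas phase. The two sides have a reaction energy that comes to -69.5 kcal/mol in electronic energy between the separate, relaxed molecules of the two sides at ωB97M-V/def2-TZVP//B3LYP-D3(BJ)/def2-SVP in the gas phase. As for the balance of the step, the blind forecast of -46.0 kcal/mol for the reaction energy in electronic energy between the separate, relaxed molecules of the two sides at ωB97M-V/def2-TZVP//B3LYP-D3(BJ)/def2-SVP in the gas phase proved 23.5 kcal/mol too high.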